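How high is the barrier of this cycloaddition, and what does the number mean when several can be quoted?

Let us begin with the drawing: `CC(=O)c1cccc([C:1]#[N+:7][S-:3])c1.[CH2:8]=[CH2:6]>>CC(=O)c1cccc([C:1]2=[N:7][S:3][CH2:6][CH2:8]2)c1`. On the left, C1 carries a benzene ring, and that ring has an acetyl group meta to C1. C1 is bonded to N7, and N7 to S3. N7 has the formal positive charge and S3 the formal negative charge. C6 and C8 of ethylene each carry two hydrogens and no other group. The product on the right has a five-membered ring. Two bonds form, C1-C8 and S3-C6. C8-C6 drops to a single bond, and the drawn triple bond C1-N7 becomes a double bond.

As drawn, from left to right, this step is a 1,3-dipolar cycloaddition of a nitrile sulfide to an alkene.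

From these structures the forecaster reasoned that the nitrile sulfide would sit high in energy, with a poorly stabilised negative charge on sulfur and a weak sulfur-nitrogen linkage. It reasoned that the cycloaddition should therefore be easy and strongly downhill. The forecaster thought that the new carbon-sulfur bond would temper the energy released, but that the loss of charge separation would compensate. The forecaster judged that neither frontier pairing would be strongly favoured with unactivated ethylene. It expected the acetyl-bearing ring to conjugate with the carbon end and make the dipole somewhat less reactive. Bending the linear dipole should cost some energy too.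

Now for the climb itself. For the numbers ahead, barriers are counted from the separated molecules; unless something else is named they are given in electronic energy, in the gas phase, at ωB97M-V/def2-TZVP//B3LYP-D3(BJ)/def2-SVP. For this saddle point the calculation gives a barrier in electronic energy above the separated molecules at ωB97M-V/def2-TZVP//B3LYP-D3(BJ)/def2-SVP in the gas phase that comes to 7.7 kcal/mol. The blind forecast of 10.0 kcal/mol for the barrier in electronic energy above the separated molecules at ωB97M-V/def2-TZVP//B3LYP-D3(BJ)/def2-SVP in the gas phase came out 2.3 kcal/mol too high.

That is one number for one saddle point. Others come from taking the same geometries to other levels. Side by side, the barrier in electronic energy above the separated molecules in the gas phase, always with the saddle point and the minima on both sides as optimised at B3LYP-D3(BJ)/def2-SVP, comes to 3.5 kcal/mol at B3LYP-D3(BJ)/def2-SVP, 7.0 kcal/mol at M06-2X/6-31G(d), 4.2 kcal/mol at PBE0-D3(BJ)/def2-TZVP, 6.9 kcal/mol at ωB97X-D/def2-SVP and 7.7 kcal/mol at ωB97M-V/def2-TZVP. Each can also be read against the level of the geometry itself. Set against B3LYP-D3(BJ)/def2-SVP, M06-2X/6-31G(d)//B3LYP-D3(BJ)/def2-SVP raises the barrier, counted from the separated molecules, by 3.5 kcal/mol, both in electronic energy in the gas phase. Next, set against B3LYP-D3(BJ)/def2-SVP, ωB97X-D/def2-SVP//B3LYP-D3(BJ)/def2-SVP raises the barrier, counted from the separated molecules, by 3.5 kcal/mol, both in electronic energy in the gas phase. Third, set against B3LYP-D3(BJ)/def2-SVP, PBE0-D3(BJ)/def2-TZVP//B3LYP-D3(BJ)/def2-SVP moves the barrier, counted from the separated molecules, by 0.8 kcal/mol, which counts as about the same, both in electronic energy in the gas phase.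

Last comes where the step leads. The path ends with a reaction energy in electronic energy between the minima at the two ends of the path at B3LYP-D3(BJ)/def2-SVP in the gas phase that comes to -42.0 kcal/mol. Its two ends also show a reaction energy in electronic energy between the minima at the two ends of the path at ωB97M-V/def2-TZVP//B3LYP-D3(BJ)/def2-SVP in the gas phase that comes to -50.7 kcal/mol. The two sides, taken apart, show a reaction energy in electronic energy between the separate, relaxed molecules of the two sides at ωB97M-V/def2-TZVP//B3LYP-D3(BJ)/def2-SVP in the gas phase that comes to -54.3 kcal/mol. The blind forecast of -46.0 kcal/mol for the reaction energy in electronic energy between the separate, relaxed molecules of the two sides at ωB97M-V/def2-TZVP//B3LYP-D3(BJ)/def2-SVP in the gas phase came out 8.3 kcal/mol too high.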